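Which bonds change in `CC[C:6](C(=O)OC)=[N+:9]=[N-:3].FC(F)(F)[C:1]#[CH:5]>>CC[C@:6]1(C(=O)OC)[N:9]=[N:3][CH:5]=[C:1]1C(F)(F)F`, and what barrier does the calculation give for this step?

As drawn, from left to right, this step is a 1,3-dipolar cycloaddition of a diazo compound to an alkyne.

Two bonds have to be made, C6-C1 and N3-C5, and the drawn structures show none that breaks outright. C6-N9, a double bond in `CC[C:6](=[N+:9]=[N-:3])C(=O)OC`, drops to a single bond. C1-C5, the triple bond of `C#CC(F)(F)F`, becomes a double bond. N9-N3 is drawn as a double bond on both sides of the arrow, but its atoms change their formal charges: in the diazo compound N9 carries a positive charge and N3 a negative one, and in the product both are neutral.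

The three-atom chain of the diazo compound runs C6, N9, N3. C6 carries no hydrogen; its two other substituents are an ethyl group and a methyl ester group. N3 is the terminal atom of the chain and bears no substituent. In the alkyne, C1 carries the trifluoromethyl group and C5 carries the one hydrogen. The two ends of the chain meet the two alkyne carbons in one pairing as drawn: C6 goes to the carbon with the trifluoromethyl group, and N3 goes to the carbon with the hydrogen.

New in the product is a five-membered ring of C6, N9, N3, C5 and C1. C6 now bears four different groups, the ethyl group, the ester group, N9 and C1, and is drawn with one configuration.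

Barriers from the separated molecules, in electronic energy, in the gas phase, on geometries optimised at B3LYP-D3(BJ)/def2-SVP.

+5.1 kcal/mol: by so much this step's barrier moves from B3LYP-D3(BJ)/def2-SVP, 8.5 kcal/mol, to B3LYP-D3(BJ)/def2-TZVP, 13.6 kcal/mol.

For that change the class's median is +2.8 kcal/mol over 226 steps computed alike; eight of ten lie between +1.8 kcal/mol and +4.6 kcal/mol; this step lies over the upper end of that span.

Add the class's median to a barrier at B3LYP-D3(BJ)/def2-SVP: in eight of ten or more of these steps the sum lay within 1.8 kcal/mol of the barrier at B3LYP-D3(BJ)/def2-TZVP; on a next step of the class allow for as much.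

For this step the sum is 11.3 kcal/mol and the barrier at B3LYP-D3(BJ)/def2-TZVP 13.6 kcal/mol: 2.3 kcal/mol apart, outside the allowance.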